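`C[C:7]1=[C:9](O)[C:4](C)(O)[C:1]1=O`

The bonds to be made and broken lie among the labelled atoms C1, C4, C7 and C9 of `C[C:7]1=[C:9](O)[C:4](C)(O)[C:1]1=O>>C[C:7](=[C:1]=O)/[C:9](O)=[C:4](\C)O`. The steps of its class are taken from two public data sets and computed anew: those in which the same pattern of bonds between the same elements forms, breaks and changes in order.

The reactant is a cyclobutenone, a four-membered carbon ring that runs C1, C4, C9, C7 and back to C1. C1 is the ketone carbon, doubly bonded to its oxygen and singly bonded to C4 and C7. C4 is the saturated ring carbon and carries a methyl group and a hydroxyl group. C9 carries a hydroxyl group, C7 carries a methyl group, and these two carbons share the double bond of the ring.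

The one bond that breaks is C4-C1, the single bond between the saturated ring carbon and the ketone carbon. C4-C9 rises to a double bond. C9-C7 drops to a single bond. C1-C7 rises to a double bond. These three bonds join the same pairs of atoms on both sides of the arrow, and the carbon-oxygen bond at C1 stays a double bond as drawn. At the saddle point the reacting atoms form a ring of four atoms.

The product is an open-chain vinylketene. C1 now bears two double bonds, one to its oxygen and one to C7, and the new double bond C4-C9 has a hydroxyl group at each end, which makes this part of the chain an enediol.

Barriers from the minimum at the reactant end of the path, in electronic energy, in the gas phase, on geometries optimised at B3LYP-D3(BJ)/def2-SVP. -0.6 kcal/mol: by so much this step's barrier moves from B3LYP/def2-SVP, 24.2 kcal/mol, to B3LYP-D3(BJ)/def2-SVP, 23.6 kcal/mol. Over 40 steps of the class, computed alike, that change has a median of -0.4 kcal/mol; its middle eight tenths run from -0.7 kcal/mol to -0.1 kcal/mol: this step lies inside that span. The barrier at B3LYP/def2-SVP with the class's median added came within 0.3 kcal/mol of the barrier at B3LYP-D3(BJ)/def2-SVP in eight of ten or more of these steps: allow for as much on a next step of the class. For this step too the sum came within the allowance: 23.8 kcal/mol, 0.2 kcal/mol from its barrier at B3LYP-D3(BJ)/def2-SVP; without the median added the miss is 0.6 kcal/mol; this step is itself among the 40 steps counted.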